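How far along its path has the saddle point of this step come, and does it go with the other steps of its class?

Let us begin at the reactant end of the path, before any bond has started to change. The molecule there is an open chain, `COC(=O)C[C:3]([CH2:5][CH2:6][CH:4]=[CH2:2])=[CH2:9]`, and it pays to walk along it atom by atom. A methyl ester group is joined through a methylene group to C3. C3 carries a double bond to the methylene end C9 and a single bond to C5. From C5 the chain runs to C6, then to C4, and C4 carries a double bond to the methylene end C2. So the chain holds two carbon-carbon double bonds, C3-C9 and C2-C4, and between them stand the two methylene carbons C5 and C6, joined by the single bond C6-C5.

Now put both sides of the step next to each other: `COC(=O)C[C:3]([CH2:5][CH2:6][CH:4]=[CH2:2])=[CH2:9]>>COC(=O)C[C:3](=[CH2:5])[CH2:9][CH2:2][CH:4]=[CH2:6]`.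

The step drawn here, read from left to right, is a Cope rearrangement.

Let us go through what changes, one bond at a time. One bond forms: C2-C9, which joins the two methylene ends of the reactant. One bond breaks: C6-C5, the link in the middle of the chain. The double bonds move as well. C3-C9 drops to a single bond, and so does C2-C4, while C5-C3 rises to a double bond, and so does C4-C6. In the product, C5 and C6 are the methylene ends, and C9 and C2 are the two methylene carbons of the chain. Strip the labels and the product has the same constitution as the reactant, `C=CCCC(=C)CC(=O)OC`; the labels alone tell which carbon stands where.

At the saddle point the reacting atoms C2, C4, C6, C5, C3 and C9 form a ring of six atoms, in the shape of a boat. As for what these atoms bear, C3 carries the methylene group that links it to the ester group, C4 carries one hydrogen, and C2, C5, C6 and C9 carry hydrogens alone. The ester group stands outside the reacting atoms, parted from C3 by that one methylene carbon.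

A bond's progress is the share made of its change in Wiberg bond order from end to end of the path; the energies, electronic, in the gas phase, at B3LYP-D3(BJ)/def2-SVP, count from the minimum at the reactant end of the path.

38.7 kcal/mol is the barrier, +2.2 kcal/mol the reaction energy.

The saddle point in numbers: C2-C9 2.16 Å (bond order 0.44) and C6-C5 2.17 Å (bond order 0.43).

On the mean the two forming and breaking bonds have come 51% of their way at the saddle point; the 509 steps of its class computed alike show a median of 49%, eight of ten between 47% and 53%: this step lies inside that span.

Halved at the median of their reaction energies, -2.0 kcal/mol, these steps show a median of 48% at the saddle points of the half with the lower reaction energies and of 50% in the other half: in this class the bonds have come less far at the saddle points of the steps with the lower reaction energies; this step is of the half with the higher reaction energies.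

Three classes computed alike, in the order of their median reaction energies, each with that median and with the median of how far the bonds have come at its saddle points: 196 steps of the kind a retro-Diels-Alder loss of dinitrogen from the bicyclic adduct of an azine and an alkene: -35.2 kcal/mol, 39%; 43 steps of the kind a 4 pi electrocyclic ring closure of a pentadienyl cation: -19.5 kcal/mol, 29%; this step's own class, 509 steps: -2.0 kcal/mol, 49%.

On a next step of this step's class allow for 4 points to either side of the class's median: eight of ten or more of its steps lie within that; less far the lower that next step's reaction energy.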